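When one water molecule passes a proton on and takes up another, which of the two handovers has come further at the saddle point, and how high does that saddle point stand?

The step as drawn is `CC(C)=C([NH+:1]1CCCC1)[O-:5].[OH2:3]>>CC(C)=C([N:1]1CCCC1)[OH:5].[OH2:3]`. As drawn, from left to right, this step is a proton transfer step of an addition of a nitrogen nucleophile to a heterocumulene (the proton moves in the zwitterion over one relay molecule). Partner A is `CC(C)=C([O-:5])[NH+:1]1CCCC1`, which bears N1, O5 and H1, and partner B is `[OH2:3]`, which bears O3 and H3.

The ring of partner A has five members, four of them carbon. N1 is its nitrogen and bears H1 and a formal positive charge, O5 bears a formal negative charge, and both are joined to one carbon, which is double-bonded to a carbon with two methyl groups.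

Which bonds have to change? H1-N1 breaks and H1-O3 forms, and O3-H3 breaks and O5-H3 forms.

What do the two bonds that must break look like at the outset? They measure an H1-N1 distance of 1.04 Å at the reactant end of the path and an O3-H3 distance of 1.01 Å.

And once the path reaches its saddle point? The optimised structure has 1.51 Å for H1-O3 and 1.11 Å for O5-H3 and 1.10 Å for H1-N1 and 1.34 Å for O3-H3 at the transition state.

How far has each bond come there? For this count, the bond orders are of Wiberg's kind, in the IAO basis and the charges are IAO charges, at B3LYP-D3(BJ)/ma-def2-SVP (with p functions on hydrogen). On the side of H1, H1-N1 stands at 22% of its change in bond order at the transition state, and H1-O3 stands at 23% of its change in bond order. On the side of H3, O3-H3 stands at 58% of its change in bond order, and O5-H3 stands at 60% of its change in bond order. Comparing the two handovers, O5-H3 is further along than H1-O3 at the transition state, and at the transition state, H1-N1 is less advanced than O3-H3.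

Where between reactant and product does this saddle point lie? This is a central transition state, with a synchronicity of 0.70 at the transition state. The four forming and breaking bonds have made 41% of their change in bond order on average at the transition state.

Which partner has passed charge to the other by then? Partner A has given up 0.22 e of charge at the transition state, and partner B has taken up 0.22 e of charge at the transition state. On partner A the path runs from O5 with a charge of -0.68 e at the reactant end of the path to O5 with a charge of -0.58 e at the transition state. On partner B it runs from O3 with a charge of -0.77 e at the reactant end of the path to O3 with a charge of -0.88 e at the transition state.

What remains is the height of the saddle point and the place where the step ends. Here the level is ωB97M-V/def2-TZVP//B3LYP-D3(BJ)/ma-def2-SVP (with p functions on hydrogen) in a conductor-like polarizable continuum model of water, energies are told in free energy (low modes after Grimme, 1 atm) and a barrier is measured from the separated molecules, save where something else is named; the geometries were optimised in that medium too. The calculation gives a barrier of 11.8 kcal/mol above the separated molecules, in free energy (low modes after Grimme, 1 atm) at ωB97M-V/def2-TZVP//B3LYP-D3(BJ)/ma-def2-SVP (with p functions on hydrogen) in a conductor-like polarizable continuum model of water. The step closes with a reaction energy of -5.0 kcal/mol between the separate, relaxed molecules of the two sides, in free energy (low modes after Grimme, 1 atm) at ωB97M-V/def2-TZVP//B3LYP-D3(BJ)/ma-def2-SVP (with p functions on hydrogen) in a conductor-like polarizable continuum model of water.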